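The forecaster's first thought on seeing `Fc1cccc(-c2cn[c:5]([N:3]=[N+:7]=[N-:4])[n:9]c2)c1>>Fc1cccc(-c2cn[c:5]3[n:3][n:7][n:4][n:9]3c2)c1` was that the lone pair on N9 should attack the azide end at N4. The step drawn here, read from left to right, is an azide-tetrazole ring closure. What can be read from the drawing alone? The azide chain runs N3, N7, N4 from C5 of a six-membered ring that holds two ring nitrogens, both bonded to C5, and N9 is one of them. The one bond that must form is N9-N4. The product carries a five-membered ring fused to the six-membered ring.

What would set the height of the climb? The forecaster expected the chain to bend from linear toward the shape that the ring needs. It reasoned that this bending would cost energy and some cumulene stabilization. The forecaster judged N9 to be a modest nucleophile because its ring should be electron-poor. Those were the costs. Against them, the forecaster argued that the new ring and the short reach between the two framework-held atoms would keep the closure from being demanding. How long should the forming bond be at the transition state? The forecaster expected it to be still long because bond formation should lag behind the bending of the azide. And where should that state lie on the path? The forecaster reasoned that it would be central, since the two ends should be close in energy and the changes in geometry should be spread along the path.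

Three answers are now needed from the calculation: how high the barrier stands, how long N9-N4 is at the transition state, and where that state lies on the path. A sceptic asks first what any energy here refers to. What follows is electronic energy with zero-point energy at ωB97M-V/def2-TZVP on geometries from B3LYP-D3(BJ)/def2-SVP in the gas phase wherever nothing else is named, with each barrier counted from the minimum at the reactant end of the path. Is there one climb, or is there a series of climbs with a resting point between them? The path runs in one stage. How high is it, then, and how much does the figure depend on the method chosen to compute it? With the saddle point and the minima on both sides kept as optimised at B3LYP-D3(BJ)/def2-SVP, the barrier in electronic energy with zero-point energy above the minimum at the reactant end of the path in the gas phase comes to 24.4 kcal/mol at B3LYP-D3(BJ)/def2-SVP, 22.0 kcal/mol at B3LYP/6-31G(d), 26.1 kcal/mol at M06-2X/6-311+G(d,p), 27.1 kcal/mol at M06-2X/def2-TZVP and 23.5 kcal/mol at ωB97M-V/def2-TZVP. The blind forecast of 20.0 kcal/mol for the barrier in electronic energy with zero-point energy above the minimum at the reactant end of the path at ωB97M-V/def2-TZVP//B3LYP-D3(BJ)/def2-SVP in the gas phase was 3.5 kcal/mol too low.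

A barrier is one half of the profile, and the other thing to ask for is the relation between its two ends. Between those ends the calculation places a 2.0 kcal/mol reaction energy in electronic energy with zero-point energy between the minima at the two ends of the path at ωB97M-V/def2-TZVP//B3LYP-D3(BJ)/def2-SVP in the gas phase. What does a surrounding continuum do to the climb? Going from the gas phase to the SMD (solvation model based on density) continuum model of toluene at B3LYP-D3(BJ)/def2-SVP, in electronic energy, lowers the barrier, counted from the reactant at its lowest located minimum, by 1.7 kcal/mol. A different medium comes next, with a figure of its own: going from the gas phase to the SMD (solvation model based on density) continuum model of acetonitrile at B3LYP-D3(BJ)/def2-SVP, in electronic energy, lowers the barrier, counted from the reactant at its lowest located minimum, by 3.0 kcal/mol. One further figure stands beside it as a check: going from the gas phase to a conductor-like polarizable continuum model of acetonitrile at B3LYP-D3(BJ)/def2-SVP, in electronic energy, lowers the barrier, counted from the reactant at its lowest located minimum, by 2.1 kcal/mol.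

Now the geometry. A distance at the saddle point means little until one knows what the finished bond looks like, so the finished bond comes first. The path ends with an N9-N4 distance of 1.35 Å at the product end of the path. Back along the path, the optimised structure has an N9-N4 distance of 1.93 Å at the transition state. The forecast of 1.98 Å for N9-N4 was 0.05 Å too long, which counts as a hit.

The last question needs more than one distance: where on the path does the saddle point lie? Charges and bond orders can speak to it, and both need a definition. Bond orders are Wiberg bond orders in the IAO basis and charges are IAO charges, at B3LYP-D3(BJ)/def2-SVP. Start with the two atoms that meet. The ring nitrogen carries -0.33 e on N9 at the reactant end of the path beside -0.19 e on N9 at the transition state. The azide end carries -0.12 e on N4 at the reactant end of the path beside -0.06 e on N4 at the transition state. Then the bonds themselves, with the new one at the head of the list. The saddle structure has N9-N4 with a bond order of 0.48, and N9-N4 has covered 39% of the way to its product bond order. The other two changing bonds stand as C5-N3 with a bond order of 1.22 and N7-N4 with a bond order of 2.07. The blind forecast that the transition state would be central does not hold: the saddle point is early.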